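The question is which bonds change in this step, what stands at its reacting atoms, and how high its barrier is.

A carbonyl group, a diazo group and a methylene group meet at neighbouring carbons in the reaction as drawn, `O=[C:9]([CH:6]=[N+:8]=[N-:3])[CH2:7]COC(F)(F)F>>[N:3]#[N:8].O=[C:9]=[CH:6][CH2:7]COC(F)(F)F`. The step drawn here, read from left to right, is a Wolff rearrangement.

The reactant is one open-chain molecule. Its carbonyl carbon C9 carries the oxygen and has two carbon neighbours, C6 and C7. C6 is the diazo carbon: it bears one hydrogen and is joined by a double bond to N8, which carries the formal positive charge. N8 is joined by a double bond to the terminal atom N3, which carries the formal negative charge. C7 is a methylene carbon. Beyond it the chain runs through a second methylene group, which takes no part in the bonds that change, to an ether oxygen bearing the trifluoromethyl group.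

One bond forms and two break. C6-N8 breaks, and C7-C9 breaks. C7-C6 forms. The two nitrogen atoms end up as dinitrogen, where N8-N3 is a triple bond and neither atom has a formal charge. The other product is a ketene: C9-C6 rises to a double bond, C9 now bears only the oxygen and C6, and C6 bears its hydrogen and C7. No hydrogen changes its atom in this step.

Both barriers are electronic energies in the gas phase, counted from the reactant at its lowest located minimum, on geometries from B3LYP-D3(BJ)/def2-SVP. -10.2 kcal/mol: by so much this step's barrier moves from B3LYP-D3(BJ)/def2-SVP, 44.9 kcal/mol, to ωB97M-V/def2-TZVP, 34.7 kcal/mol. Its class, 97 steps computed alike, has a median of -10.2 kcal/mol for that change, with eight of ten from -11.1 kcal/mol to -8.2 kcal/mol: this step lies inside that span. What to allow for on a next step of this class computed alike: 2.0 kcal/mol around the barrier at B3LYP-D3(BJ)/def2-SVP with the class's median added, as in eight of ten or more of these steps. For this step too the sum came within the allowance: 34.7 kcal/mol, 0.0 kcal/mol from its barrier at ωB97M-V/def2-TZVP.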